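Bonds to make in `N#Cc1ccc([N:7]=[N+:3]=[N-:6])cc1.CCO[C:1]#[CH:2]>>CCO[c:1]1[n:6][n:3][n:7](-c2ccc(C#N)cc2)[cH:2]1`: N7-C2 and N6-C1, two new bonds, and nothing breaks as drawn. As drawn, from left to right, this step is a 1,3-dipolar cycloaddition of an azide to an alkyne. N7 carries the ring with the cyano group, N3 is the middle azide nitrogen and N6 the terminal one. C1 carries the ethoxy group and C2 its hydrogen. Closing both bonds gives a five-membered ring of C1, N6, N3, N7 and C2.

The saddle point and the minima on both sides were optimised at B3LYP-D3(BJ)/def2-SVP. Each other level here is a single point on those structures. Open questions for later me: how high is the barrier at each level, what does the reaction energy read at each, and how far does each barrier sit from the one at the geometry's own level?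

Note to self: unless the sentence names something else, read every energy as electronic energy at B3LYP-D3(BJ)/def2-SVP in the gas phase and every barrier as measured from the separated molecules. The geometry's own level comes first, with a barrier of 15.3 kcal/mol at B3LYP-D3(BJ)/def2-SVP in the gas phase, in electronic energy, above the separated molecules. Then the single points, one functional after another. Next in line stands a barrier of 20.9 kcal/mol at B3LYP/def2-SVP//B3LYP-D3(BJ)/def2-SVP in the gas phase, in electronic energy, above the separated molecules. The calculation then has a barrier of 15.9 kcal/mol at PBE0-D3(BJ)/def2-SVP//B3LYP-D3(BJ)/def2-SVP in the gas phase, in electronic energy, above the separated molecules. Two entries share one functional and differ in basis set: the first has a barrier of 20.7 kcal/mol at M06-2X/6-31G(d)//B3LYP-D3(BJ)/def2-SVP in the gas phase, in electronic energy, above the separated molecules. The second has a barrier of 22.9 kcal/mol at M06-2X/6-311+G(d,p)//B3LYP-D3(BJ)/def2-SVP in the gas phase, in electronic energy, above the separated molecules. The round closes with a barrier of 24.2 kcal/mol at ωB97X-D/def2-TZVP//B3LYP-D3(BJ)/def2-SVP in the gas phase, in electronic energy, above the separated molecules.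

Now the product side, in the same order. The geometry's own level has a reaction energy of -78.0 kcal/mol at B3LYP-D3(BJ)/def2-SVP in the gas phase, in electronic energy, between the separate, relaxed molecules of the two sides. Next stands a reaction energy of -72.6 kcal/mol at B3LYP/def2-SVP//B3LYP-D3(BJ)/def2-SVP in the gas phase, in electronic energy, between the separate, relaxed molecules of the two sides, then a reaction energy of -87.0 kcal/mol at PBE0-D3(BJ)/def2-SVP//B3LYP-D3(BJ)/def2-SVP in the gas phase, in electronic energy, between the separate, relaxed molecules of the two sides. The pair sharing one functional comes next, with a reaction energy of -83.1 kcal/mol at M06-2X/6-31G(d)//B3LYP-D3(BJ)/def2-SVP in the gas phase, in electronic energy, between the separate, relaxed molecules of the two sides and a reaction energy of -76.5 kcal/mol at M06-2X/6-311+G(d,p)//B3LYP-D3(BJ)/def2-SVP in the gas phase, in electronic energy, between the separate, relaxed molecules of the two sides. The round closes on a reaction energy of -76.9 kcal/mol at ωB97X-D/def2-TZVP//B3LYP-D3(BJ)/def2-SVP in the gas phase, in electronic energy, between the separate, relaxed molecules of the two sides.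

Back to the barrier, and to the distances between levels. The dispersion term has its own entry. At B3LYP-D3(BJ)/def2-SVP, in electronic energy, the D3(BJ) dispersion term lowers the barrier, counted from the separated molecules, by 5.6 kcal/mol. Then the same order as before: with B3LYP-D3(BJ)/def2-SVP as the reference, PBE0-D3(BJ)/def2-SVP//B3LYP-D3(BJ)/def2-SVP moves the barrier, counted from the separated molecules, by no more than 0.6 kcal/mol, in electronic energy in the gas phase: the two values count as about the same. For the pair sharing one functional, with B3LYP-D3(BJ)/def2-SVP as the reference, M06-2X/6-31G(d)//B3LYP-D3(BJ)/def2-SVP gives a barrier, counted from the separated molecules, that is 5.4 kcal/mol higher, in electronic energy in the gas phase. With the other basis set, with B3LYP-D3(BJ)/def2-SVP as the reference, M06-2X/6-311+G(d,p)//B3LYP-D3(BJ)/def2-SVP gives a barrier, counted from the separated molecules, that is 7.6 kcal/mol higher, in electronic energy in the gas phase. And for the closing level, with B3LYP-D3(BJ)/def2-SVP as the reference, ωB97X-D/def2-TZVP//B3LYP-D3(BJ)/def2-SVP gives a barrier, counted from the separated molecules, that is 8.9 kcal/mol higher, in electronic energy in the gas phase.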